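`CC[C@@H:4](C(C)(C)C)[C:6](=O)[CH:2]=[N+:9]=[N-:3]>>CC[C@@H:4](C(C)(C)C)[CH:2]=[C:6]=O.[N:9]#[N:3]`

`CC[C@@H:4](Cc1ccccc1)[C:6](=O)[CH:2]=[N+:9]=[N-:3]>>CC[C@@H:4](Cc1ccccc1)[CH:2]=[C:6]=O.[N:9]#[N:3]`

The two reactions shown share their class: either one, taken from left to right as drawn, is a Wolff rearrangement.

The single change between the two structures is the group on C4: a tert-butyl group in the tert-butyl member, and in the benzyl member a benzyl group, attached through its methylene carbon. On the left-hand side of each reaction stands one molecule, a diazo ketone, in which C4 is bonded to the carbonyl carbon C6, C6 to C2, and C2 to N9, which is bonded in turn to N3. On the right-hand side stand two molecules, a ketene and dinitrogen. In both members, the right-hand side has one bond that is absent on the left-hand side, C4-C2, and two bonds of the left-hand side are gone, C4-C6 and C2-N9. C6-C2 is drawn as a single bond on the left-hand side and as a double bond on the right-hand side, where it forms the carbon framework of the ketene with the carbonyl oxygen on C6. N9-N3 is drawn as a double bond on the left-hand side and as a triple bond on the right-hand side, in the dinitrogen molecule. The changed group sits directly on C4 on both sides, and C4 is itself an atom whose bonds change: its partner in the changing bonds is C6 on the left-hand side and C2 on the right-hand side.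

Reactants and products keep the structures optimised at B3LYP-D3(BJ)/def2-SVP, where their harmonic frequencies are computed as well; neither the level nor the medium changes: each number is a reaction energy at B3LYP-D3(BJ)/def2-SVP in the gas phase; two reaction energies within 1.0 kcal/mol of each other are too close to call; otherwise the more negative one is named as the lower; both reaction energies are defined alike: the difference between the separate, relaxed molecules of the two sides, with the left-hand side subtracted; the conditions behind a free energy are an ideal gas at 1 atm for each molecule, and 298.15 K; both reactions split one molecule into two; the entropy gained with the new free motion enters only the free energy, with a minus sign.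

The reaction energies in electronic energy are -21.0 kcal/mol (the tert-butyl member) and -20.4 kcal/mol (the benzyl member), 0.6 kcal/mol from each other: no lower member is named.

The tert-butyl member has a reaction energy of -34.5 kcal/mol in free energy, the benzyl member one of -33.3 kcal/mol, so that the tert-butyl member lies 1.2 kcal/mol lower.

Run the benzyl member's reaction forwards and the tert-butyl member's backwards, on paper: the energy of that exchange is the benzyl member's reaction energy less the tert-butyl member's.

The shifts from electronic energy to free energy are -13.5 kcal/mol (the tert-butyl member) and -12.9 kcal/mol (the benzyl member); with its sign, the difference is +0.6 kcal/mol before and +1.2 kcal/mol after the change, 0.6 kcal/mol apart.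

Within the class (135 counted pairs from 108 reactions), 0.4 kcal/mol is the median size of a difference's change, 12.5 kcal/mol that of a reaction energy's shift; in eight pairs out of ten the change is 0.7 kcal/mol or less; of 63 pairs with a lower member in electronic energy, that member is still the lower in free energy in 48, the other one in none, and the call is too close in 15; this pair is one of the pairs counted for the class.

For a pair of the class that was not counted, the difference in electronic energy is kept as the estimate in free energy, with 0.7 kcal/mol either way covering eight cases out of ten; in 48 of the 63 ranked pairs the lower member stays the same; single reaction energies are shifted at least twice as much, 12.5 kcal/mol against 0.4 kcal/mol in the median; the accuracy of the harmonic treatment is not what these counts test.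

This pair: a change of 0.6 kcal/mol in the difference, within the 0.7 kcal/mol that covers eight pairs in ten; the call is too close in electronic energy; in free energy the lower reaction energy belongs to the tert-butyl member.

How often such an estimate holds was counted on some computed cases of the class; for further cases it may hold less often.

With the geometries unchanged, a better level, ωB97M-V/def2-TZVP, gives electronic reaction energies of -32.4 kcal/mol for the tert-butyl member and -31.3 kcal/mol for the benzyl member.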